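`C[C:4](C)=[N+:8]=[N-:1].c1coc([C:3]#[CH:2])n1>>C[C:4]1(C)[N:8]=[N:1][C:3](c2ncco2)=[CH:2]1`

`C[C:4](C)=[N+:8]=[N-:1].FC(F)[C:3]#[CH:2]>>C[C:4]1(C)[N:8]=[N:1][C:3](C(F)F)=[CH:2]1`

The pair shown is made of two reactions of a single class: from left to right as drawn, a 1,3-dipolar cycloaddition of a diazo compound to an alkyne each time.

Both the oxazol-2-yl member and the difluoromethyl member have one diazo compound on the left-hand side: C4 carries two methyl groups and is joined to N8, and N8 to the end nitrogen N1, with a formal plus on N8 and a formal minus on N1. Beside it stands a terminal alkyne, with the triple bond C2-C3 and a hydrogen on C2. On the right-hand side of each member stands one molecule, a five-membered ring of C4, N8, N1, C3 and C2. Two bonds form, C4-C2 and N1-C3. No bond is gone outright. C4-N8 drops to a single bond, and C2-C3 drops to a double bond; the formal charges on N8 and N1 are gone.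

The one group that is changed stands on C3. In the oxazol-2-yl member it is the oxazol-2-yl ring, joined through its carbon between oxygen and nitrogen; in the difluoromethyl member it is the difluoromethyl group, joined through the carbon that bears the two fluorines. C3 is itself an atom whose bonds change: on the left-hand side the group sits on this alkyne carbon, and on the right-hand side on the ring carbon bonded to N1 and C2.

Only the kind of energy changes; level and medium stay B3LYP-D3(BJ)/def2-SVP and the gas phase; either member's reaction energy is a difference between the separate, relaxed molecules of the two sides: right-hand side less left-hand side; structures are not part of the comparison: reactants and products are those of B3LYP-D3(BJ)/def2-SVP, and so are the harmonic frequencies; which member has the lower, that is the more negative, reaction energy is said only for differences above 1.0 kcal/mol; the conditions behind a free energy are an ideal gas at 1 atm for each molecule, and 298.15 K; a product that is one molecule has less free motion than the two reactants had, and only the free energy counts that loss of entropy.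

The reaction energies in electronic energy are -58.6 kcal/mol (the oxazol-2-yl member) and -60.0 kcal/mol (the difluoromethyl member): a difference of 1.4 kcal/mol, and the difluoromethyl member lies lower.

The oxazol-2-yl member's reaction energy in free energy amounts to -40.3 kcal/mol, the difluoromethyl member's to -41.8 kcal/mol; the difference comes to 1.5 kcal/mol, and the lower value belongs to the difluoromethyl member.

On paper, the difluoromethyl member's reaction forwards and the oxazol-2-yl member's backwards add up to an exchange, whose energy is the difluoromethyl member's reaction energy less the oxazol-2-yl member's.

From electronic energy to free energy, +18.3 kcal/mol is the shift of the oxazol-2-yl member's reaction energy and +18.2 kcal/mol that of the difluoromethyl member's; that takes the difference from -1.4 kcal/mol to -1.5 kcal/mol: a change of 0.1 kcal/mol.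

Within the class (329 counted pairs from 315 reactions), one reaction energy shifts by 17.5 kcal/mol and a pair's difference by 0.5 kcal/mol (median sizes); in eight pairs out of ten the difference changes by 1.3 kcal/mol at most; for the 261 pairs that can be ranked in electronic energy, the ranking in free energy is the same in 231, reversed in none and too close to call in 30; this pair is part of that count.

Looking ahead to the next pair of this class, no correction is applied: the difference in electronic energy is taken over in free energy, and eight times out of ten that misses by 1.3 kcal/mol or less; the ranking is kept in 231 of 261 ranked pairs; one reaction energy alone shifts by 17.5 kcal/mol in the median, at least double the 0.5 kcal/mol of a difference; the 1.3 kcal/mol reflects how the differences scatter, not how accurate the harmonic treatment is.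

Held against that rule, this pair's difference changes by 0.1 kcal/mol, within the rule's 1.3 kcal/mol; the difluoromethyl member stays the lower member, in electronic energy and in free energy.

How often such an estimate holds was counted on some computed cases of the class; for further cases it may hold less often.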